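`C[C@@H:3]([OH:8])[CH2:2][C:6](N)=O`

The bond C6-O8 forms, while C2-C6 breaks and C3-O8 breaks. In `C[C@@H:3]([OH:8])[CH2:2][C:6](N)=O` the hydroxyl oxygen O8 stands on C3, C3 is joined to the methylene carbon C2, and C2 carries the amide carbon C6. The hydroxyl group therefore changes its place from C3 to C6, and the two fragments part as `C=CC` and `NC(=O)O`.

What becomes of the link between C3 and C2? The bond C3-C2 rises to a double bond, which is the double bond of the alkene product.

What shape does the saddle point take? The reacting atoms C2, C3, O8 and C6 form a ring of four atoms there. The saddle point and the minima on both sides of it were optimised at B3LYP-D3(BJ)/def2-SVP in the gas phase; every other level named below is a single point on those structures.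

How high is the climb, and how does its value depend on the level at which it is evaluated? A convention comes before any energy: unless something else is named, an energy here is an electronic energy at B3LYP-D3(BJ)/def2-SVP in the gas phase, and a barrier is counted from the minimum at the reactant end of the path.

What does the dispersion term do by itself? The calculation finds that at B3LYP-D3(BJ)/def2-SVP, in electronic energy, the D3(BJ) dispersion term moves the barrier, counted from the minimum at the reactant end of the path, by 0.2 kcal/mol, which counts as about the same.

What does the step to the next level bring? Here, in electronic energy in the gas phase, the change from B3LYP-D3(BJ)/def2-SVP to M06-2X/def2-TZVP//B3LYP-D3(BJ)/def2-SVP raises the barrier, counted from the minimum at the reactant end of the path, by 3.5 kcal/mol.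

And the remaining level? On the same structures, in electronic energy in the gas phase, the change from B3LYP-D3(BJ)/def2-SVP to ωB97M-V/def2-TZVP//B3LYP-D3(BJ)/def2-SVP raises the barrier, counted from the minimum at the reactant end of the path, by 1.1 kcal/mol.

Which barriers stand behind these shifts? Level by level, the barrier in electronic energy above the minimum at the reactant end of the path in the gas phase, always with the saddle point and the minima on both sides as optimised at B3LYP-D3(BJ)/def2-SVP, comes to 73.4 kcal/mol at B3LYP-D3(BJ)/def2-SVP, 73.6 kcal/mol at B3LYP/def2-SVP, 76.9 kcal/mol at M06-2X/def2-TZVP and 74.4 kcal/mol at ωB97M-V/def2-TZVP.

Where do the products lie relative to the starting amide? At the geometry's own level the computed result is a reaction energy of 9.8 kcal/mol in electronic energy between the minima at the two ends of the path at B3LYP-D3(BJ)/def2-SVP in the gas phase. With the dispersion term left out, the same quantity is a reaction energy of 8.4 kcal/mol in electronic energy between the minima at the two ends of the path at B3LYP/def2-SVP//B3LYP-D3(BJ)/def2-SVP in the gas phase. The single points then give a reaction energy of 9.5 kcal/mol in electronic energy between the minima at the two ends of the path at M06-2X/def2-TZVP//B3LYP-D3(BJ)/def2-SVP in the gas phase. The list closes with a reaction energy of 9.8 kcal/mol in electronic energy between the minima at the two ends of the path at ωB97M-V/def2-TZVP//B3LYP-D3(BJ)/def2-SVP in the gas phase.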